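The question is which bonds the step `C[CH2:1][C:7](C)(N)[N:4]=[O:5]>>C[CH2:1]/[N+:4]([O-:5])=[C:7](\C)N` changes, and what its computed barriers tell about a next step of its kind.

C1-N4 has to form and C7-C1 has to break. A carbon-nitrogen bond forms, a carbon-carbon bond breaks, a carbon-nitrogen single bond becomes a double bond and a nitrogen-oxygen double bond becomes a single bond: this step and the other members of its class, steps that start from one molecule, taken from a public data set and computed anew, share this pattern of bonds. The sorting looks at the changing bonds and at which of them share an atom, at nothing beyond in the molecule; the members hold up to 9 non-hydrogen atoms.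

The reactant `C[CH2:1][C:7](C)(N)[N:4]=[O:5]` has its reacting centre at C7, a carbon with four neighbours other than hydrogen: C1, a methyl group, an amino group and N4. C1 is the methylene carbon of an ethyl group, bearing two hydrogens and a terminal methyl group. N4 is the nitrogen of a nitroso group, bonded to C7 by a single bond and to O5 by a double bond. The ethyl group passes from C7 to N4, and C1 is its point of attachment on both sides. N4-O5 drops to a single bond, and C7-N4 rises to a double bond. In the product `C[CH2:1]/[N+:4]([O-:5])=[C:7](\C)N`, N4 now bears the ethyl group, O5 and the double bond to C7, with a formal positive charge; O5 has a formal negative charge and no other neighbour; C7 has three neighbours, the methyl group, the amino group and N4. At the saddle point, three of the four labelled atoms form a ring, and the fourth lies outside it.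

Barriers from the minimum at the reactant end of the path, in electronic energy, in the gas phase, on geometries optimised at B3LYP-D3(BJ)/def2-SVP. +5.7 kcal/mol: by so much this step's barrier moves from B3LYP-D3(BJ)/def2-SVP, 29.5 kcal/mol, to ωB97M-V/def2-TZVP, 35.2 kcal/mol. Eight of ten of the 33 steps of its class computed alike show a move between +2.6 kcal/mol and +5.7 kcal/mol, with a median of +4.0 kcal/mol: this step lies at the upper edge of that span. To estimate the barrier at ωB97M-V/def2-TZVP of a next step computed alike, take its barrier at B3LYP-D3(BJ)/def2-SVP, add the median of the class and keep 1.7 kcal/mol as allowance; eight of ten or more of the counted steps lay inside. This step's own barriers, 29.5 kcal/mol at B3LYP-D3(BJ)/def2-SVP and 35.2 kcal/mol at ωB97M-V/def2-TZVP, differ by 5.7 kcal/mol; adding the median gives 33.5 kcal/mol and leaves 1.7 kcal/mol: within the allowance. This step belongs to the 33 steps counted.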